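What could the forecaster see, and what not? It had the structures, the bonds that change, the level of the calculation and the medium, and it knew that the boat arrangement was the one in question. It had no number of any kind: no length, no bond order, no energy.

The step it faced is `C/[CH:9]=[CH:5]/[CH2:4][CH2:7]/[CH:1]=[CH:2]/Oc1ccccc1>>C[C@@H:9]([CH:5]=[CH2:4])[C@H:2](Oc1ccccc1)[CH:1]=[CH2:7]`. The step drawn here, read from left to right, is a Cope rearrangement.

What can be read off the drawing? Along the chain of the reactant, C9 carries a methyl group and is double-bonded to C5. C5 is joined to C4, C4 to C7 and C7 to C1. C1 is double-bonded to C2, which carries the phenoxy group through its oxygen. As drawn, C9-C2 forms and C4-C7 breaks. C5-C4 and C7-C1 each rise to a double bond; C9-C5 and C1-C2 each drop to a single bond. The reacting atoms form a ring of six atoms, and at the saddle point they lie roughly as in the boat form of cyclohexane, not as in its chair form.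

What has to be estimated from this? A barrier, two lengths and the look of the transition state. The forecaster reasoned that partial radical or cationic character should develop at the termini C9 and C2. It reasoned that the phenoxy group on C2 would stabilise that character. It thought the methyl group on C9 would help modestly in the same direction. The forecaster expected these groups to lower the barrier relative to the unsubstituted parent. It argued that the boat should pay a price, with the two partial pi systems facing each other and C5 brought close to C1. The forecaster concluded that this balance would leave a barrier still within reach.

For the geometry, the forecaster expected the phenoxy group to pull the transition state toward a tighter shape. It expected C9-C2 to be slightly longer than C4-C7 at the saddle point. The forecaster judged that the two partial bonds would be similar enough to make the transition state central, neither reactant-like nor product-like.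

Each of these claims now needs its number. A height needs stated terms: here energies are given in free energy (low modes after Grimme, 1 M) at ωB97M-V/def2-TZVP//B3LYP-D3(BJ)/def2-SVP in the gas phase and a barrier is counted from the reactant at its lowest located minimum, unless something else is named.

How high, then, is the climb? The calculation gives a 49.7 kcal/mol barrier at ωB97M-V/def2-TZVP//B3LYP-D3(BJ)/def2-SVP in the gas phase, in free energy (low modes after Grimme, 1 M), above the reactant at its lowest located minimum. The blind forecast of 37.0 kcal/mol for the barrier in free energy (low modes after Grimme, 1 M) above the reactant at its lowest located minimum at ωB97M-V/def2-TZVP//B3LYP-D3(BJ)/def2-SVP in the gas phase was 12.7 kcal/mol too low. And where does the step end? Its balance is a 2.1 kcal/mol reaction energy at ωB97M-V/def2-TZVP//B3LYP-D3(BJ)/def2-SVP in the gas phase, in free energy (low modes after Grimme, 1 M), between the reactant and the product, each at its lowest located minimum.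

Next come the distances, one bond at a time. For the bond being made, the optimised structure has C9-C2 measuring 1.55 Å at the product end of the path, set against C9-C2 measuring 2.28 Å at the transition state. The forecast of 2.15 Å for C9-C2 was 0.13 Å too short, which counts as a hit. The other bond needs the same check: the computed path starts with C4-C7 measuring 1.54 Å at the reactant end of the path and reaches C4-C7 measuring 2.35 Å at the transition state. The forecast of 2.05 Å for C4-C7 was 0.30 Å too short. Set side by side, C9-C2 at the transition state, 2.28 Å, is shorter than C4-C7, 2.35 Å. The forecast that C9-C2 would be slightly longer than C4-C7 does not hold.

Distances leave one question open: how far has each bond come? That takes a measure of bonding, and here bond orders are Wiberg bond orders in the IAO basis and charges are IAO charges, at B3LYP-D3(BJ)/def2-SVP. The saddle point carries C9-C2 with a bond order of 0.36 at the transition state and C4-C7 with a bond order of 0.32. Along the chain it also has C5-C4 with a bond order of 1.52 and C7-C1 with a bond order of 1.54. Beside these stand C9-C5 with a bond order of 1.42 and C1-C2 with a bond order of 1.37.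

What do these orders amount to as progress? C9-C2 has made 38% of its change in bond order, and C4-C7 has made 68% of its change in bond order. At the transition state, C4-C7 is further along than C9-C2. Along the path the bonds change in one stage. The calculation assigns the pair a synchronicity of 0.71 at the transition state. The two forming and breaking bonds have made 53% of their change in bond order on average at the transition state. And the look of the saddle point? The blind forecast that the transition state would be central holds: this is a central transition state.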